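`[CH2:6]=[N+:9]=[N-:4].CC(C)(C)/[CH:8]=[CH:3]/[N+](=O)[O-]`

Two bonds have to be made in either direction, and none is broken outright. In the first mode of addition C6-C3 forms and N4-C8 forms; in the second C6-C8 forms and N4-C3 forms. The partners are the same in both cases: `[CH2:6]=[N+:9]=[N-:4]`, whose methylene carbon is C6 and whose terminal nitrogen is N4, and `CC(C)(C)/[CH:8]=[CH:3]/[N+](=O)[O-]`, in which C3 carries the nitro group and C8 the tert-butyl group. Each addition closes a five-membered ring containing both nitrogen atoms. What separates the two modes is the orientation of one partner relative to the other. In the nitro-bearing carbon at carbon path, C3 is joined to the methylene carbon, giving `CC(C)(C)[C@@H:8]1[N:4]=[N:9][CH2:6][C@H:3]1[N+](=O)[O-]`. In the nitro-bearing carbon at nitrogen path, C3 is joined to N4, giving `CC(C)(C)[C@@H:8]1[CH2:6][N:9]=[N:4][C@H:3]1[N+](=O)[O-]`. In each product the link between the two former alkene carbons is drawn as a single bond, and the methylene carbon is singly bonded to N9.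

The drawn structures leave several matters open. How far have the two new bonds come at each saddle point, and do they advance evenly? Where does charge sit on the reacting atoms? How high is each barrier from the common starting point, and how do the two products compare in energy?

The bonding analysis needs its definitions stated: the charges are IAO charges and the bond orders are of Wiberg's kind, in the IAO basis, at B3LYP-D3(BJ)/def2-SVP. On the position of the saddle points along the reaction coordinate, the transition state is early in both paths. Some descriptors do not discriminate between the orientations: the two paths are about the same in the mean share of their change in bond order that the two forming bonds have made and the charge on C6, all at the transition state. The discussion therefore turns to the balance between the two forming bonds.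

For the orientation taken up at the outset, at the transition state of the nitro-bearing carbon at carbon path, C6-C3 and N4-C8 are about equally far along. For the other orientation, at the transition state of the nitro-bearing carbon at nitrogen path, N4-C3 is less advanced than C6-C8. A single index condenses this contrast: the synchronicity at the transition state of the nitro-bearing carbon at nitrogen path, 0.68, is smaller than that at the transition state of the nitro-bearing carbon at carbon path, 0.99.

The charges on the reacting atoms can be read in the same pairwise manner. The alkene carbons of one saddle point carry -0.13 e on C3 at the transition state of the nitro-bearing carbon at carbon path and -0.13 e on C8. Those of its rival carry -0.17 e on C3 at the transition state of the nitro-bearing carbon at nitrogen path and -0.10 e on C8. For the terminal nitrogen, the charge on N4 at the transition state of the nitro-bearing carbon at nitrogen path, -0.05 e, is more positive than that at the transition state of the nitro-bearing carbon at carbon path, -0.09 e. These values describe the distribution at each saddle point; the analysis assigns no energetic weight to any of them.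

Before the energies, the convention: the level is ωB97M-V/def2-TZVP//B3LYP-D3(BJ)/def2-SVP in the gas phase and the energies are given in electronic energy, unless something else is named; a barrier is counted from the separated molecules. Turning to the barriers, from the nitro-bearing carbon at nitrogen path to the nitro-bearing carbon at carbon path the barrier in electronic energy above the separated molecules at ωB97M-V/def2-TZVP//B3LYP-D3(BJ)/def2-SVP in the gas phase goes up by 2.1 kcal/mol, from 11.0 kcal/mol to 13.1 kcal/mol. The verdict of the calculation is limited to the two orientations examined: the nitro-bearing carbon at nitrogen path is favoured over the nitro-bearing carbon at carbon path, of the paths computed.

The products are a separate question. For the two ring compounds, the reaction energy in electronic energy between the separate, relaxed molecules of the two sides at ωB97M-V/def2-TZVP//B3LYP-D3(BJ)/def2-SVP in the gas phase on the nitro-bearing carbon at carbon path, -39.9 kcal/mol, is lower than that on the nitro-bearing carbon at nitrogen path, -36.0 kcal/mol.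

One further check concerns the method used for the geometries themselves, where the barrier in electronic energy above the separated molecules at B3LYP-D3(BJ)/def2-SVP in the gas phase on the nitro-bearing carbon at nitrogen path, 7.6 kcal/mol, is lower than that on the nitro-bearing carbon at carbon path, 9.5 kcal/mol.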